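The groups on the reacting atoms can be read straight off the drawing of the step: `CC(=O)[C:5]#[N+:6][O-:3].CCS(=O)(=O)[C:1]#[N:4]>>CCS(=O)(=O)[c:1]1[o:3][n:6][c:5](C(C)=O)[n:4]1`. The step drawn here, read from left to right, is a 1,3-dipolar cycloaddition of a nitrile oxide to a nitrile.

The nitrile oxide carries an acetyl group on C5, which puts a ketone carbonyl directly on a reacting carbon. C5 is triple-bonded to N6, which has a formal plus charge, and N6 holds O3, which has a formal minus charge. That makes a chain of three atoms, C5, N6 and O3, with a carbon at one end and an oxygen at the other. The nitrile carries an ethylsulfonyl group on C1: the sulfur, with its two oxygens and its ethyl chain, is bonded directly to the cyano carbon. C1 is triple-bonded to N4, and N4 has nothing else attached. No reacting atom bears a hydrogen in either molecule.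

Two bonds must form. C5-N4 is one of them, joining the carbon of the nitrile oxide to the nitrogen of the nitrile. O3-C1 is the other, joining the oxygen of the nitrile oxide to the cyano carbon. Nothing leaves. The product has a new five-membered oxadiazole ring, in which C5-N6 and N4-C1, each triple as drawn in the reactants, are now ring bonds, and the formal charges on N6 and O3 are gone. C1 bears the ethylsulfonyl group between O3 and N4, and C5 bears the acetyl group between N4 and N6.

Both barriers are electronic energies in the gas phase, counted from the separated molecules, on geometries from B3LYP-D3(BJ)/def2-SVP. This step's barrier is 4.5 kcal/mol at B3LYP-D3(BJ)/def2-SVP and 8.3 kcal/mol at B3LYP-D3(BJ)/def2-TZVP: it moves by +3.8 kcal/mol. Of its class 32 steps are computed alike: for them that move has a median of +2.8 kcal/mol, and eight of ten lie between +1.9 kcal/mol and +3.6 kcal/mol: this step lies over the upper end of that span. In eight of ten or more of these steps the class's median, added to the barrier at B3LYP-D3(BJ)/def2-SVP, gave the barrier at B3LYP-D3(BJ)/def2-TZVP to within 0.9 kcal/mol: on a next step of the class computed alike allow for that much. For this step the sum is 7.3 kcal/mol and the barrier at B3LYP-D3(BJ)/def2-TZVP 8.3 kcal/mol: 1.0 kcal/mol apart, outside the allowance; without the median added the miss is 3.8 kcal/mol; this step is itself among the 32 steps counted.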